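In `C[C:8]#[C:5]C.c1coc(O[BH:2]Oc2ccco2)c1>>C/[C:8](=[CH:5]\C)[B:2](Oc1ccco1)Oc1ccco1`, the reacting carbons C5 and C8 each carry one methyl group, and the reacting boron B2 carries the hydrogen H2 and two oxygens. Each of those oxygens is joined to a five-membered furan ring, at the ring carbon next to the ring oxygen. As drawn, from left to right, this step is a hydroboration of an alkyne by a free monomeric borane, boron and hydrogen adding to one side over four centres.

The left side holds two molecules. The first, `C[C:8]#[C:5]C`, is a four-carbon alkyne, a triple bond with a methyl group at each end. Its two ends are alike as drawn, and the labels C5 and C8 serve to tell us which carbon takes which partner. The second, `[BH:2](Oc1ccco1)Oc1ccco1`, is the borane: its boron has three bonds, one to hydrogen and two to oxygen. The right side holds one molecule, `C/[CH:5]=[C:8](\C)[B:2](Oc1ccco1)Oc1ccco1`, an alkene with boron on one of its carbons. New on this side are C8-B2 and C5-H2. Gone is B2-H2. C8-C5 is drawn triple on the left and double on the right. In the product, C8 bears a methyl group and boron, and C5 bears a methyl group and the former H2. B2 and H2 lie on one side of the double bond as drawn, the two methyl groups on the other. Boron in the product again has three bonds, one to C8 and two to oxygen.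

Electronic energies in the gas phase are used throughout; by reaction energy is meant the difference between the separate, relaxed molecules of the two sides; only the level of the energy changes: the geometries are those of B3LYP-D3(BJ)/def2-SVP. This step's reaction energy is -37.7 kcal/mol at B3LYP/def2-SVP and -46.4 kcal/mol at B3LYP-D3(BJ)/def2-SVP: a shift of -8.7 kcal/mol. In this class, with 104 steps counted, the median shift is -5.3 kcal/mol, with eight of ten between -8.0 kcal/mol and -4.2 kcal/mol; this step is among those counted and lies under that span. Given a further step of the class, take 5.3 kcal/mol off its reaction energy at B3LYP/def2-SVP to estimate the one at B3LYP-D3(BJ)/def2-SVP; the margin is 2.7 kcal/mol, that span's farthest reach from its median; the margin is on the shift between the two levels alone, not on how accurate either level is. Worked on this step, -37.7 kcal/mol less 5.3 kcal/mol makes -43.0 kcal/mol; at B3LYP-D3(BJ)/def2-SVP the calculation gives -46.4 kcal/mol, 3.4 kcal/mol away, outside the margin.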